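Start with the drawing: `CC/[CH:9]=[N+:8](/C)[O-:7].N#CC[CH:5]=[CH2:3]>>CC[C@@H:9]1[N:8](C)[O:7][CH2:3][C@H:5]1CC#N`. In the left-hand molecule, C9 carries an ethyl group and one hydrogen, and it is double-bonded to N8. N8 carries a methyl group and O7, with a formal plus charge on N8 and a formal minus charge on O7. This unit is a nitrone. In the other molecule, the double bond runs between C5 and C3. C3 is a plain methylene end with two hydrogens on it. C5 has one hydrogen and a cyanomethyl arm: a methylene carbon stands between C5 and the cyano group, so the cyano group is not attached directly to the double bond.

Which bonds have to be made? The product answers that. It has a five-membered ring of C9, N8, O7, C3 and C5, with the ethyl group still on C9, the methyl group still on N8 and the cyanomethyl arm still on C5. Reading round the ring, C9 is bonded to C5 and O7 is bonded to C3. The carbon end of the nitrone has joined the substituted end of the alkene, and the oxygen end has joined the methylene end. The two substituted ring carbons, C9 and C5, stand next to each other, and each is a stereocentre as drawn.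

C9-C5 is a new carbon-carbon bond and O7-C3 a new carbon-oxygen bond, and both form in the same step. C9-N8 drops to a single bond, and so does C5-C3. N8-O7 is drawn single on both sides, and the formal charges on N8 and O7 are gone in the product. The cyano group stays a triple bond throughout.

The transition state in the calculation is the endo one, and at it the reacting atoms form a ring of five atoms. How high is that saddle point?

Each number in a solvent rests on single points at the gas-phase geometries, in electronic energy at B3LYP-D3(BJ)/def2-SVP, and is set against the gas phase; the barrier is counted from the complex of the two partners; up to 0.5 kcal/mol counts as about the same. The calculation gives a barrier of 16.7 kcal/mol in the gas phase for this step. In acetonitrile the conductor-like model raises the barrier by 1.0 kcal/mol and SMD raises it by 0.7 kcal/mol. In toluene the conductor-like model raises the barrier by 0.5 kcal/mol and SMD raises it by 0.6 kcal/mol: the first counts as about the same as in the gas phase. Between the two solvents in the conductor-like model the barrier differs by 0.5 kcal/mol, which counts as about the same. Charges are IAO charges. The labelled atoms are C9, N8 and O7 of the nitrone and C5 and C3 of the alkene: C9-C5 and O7-C3 form, while C9-N8 and C5-C3 each drop to a single bond. Signs aside, the labelled atoms bear 0.28 e less charge at the transition state than at the reactant end of the path. Take 100 steps computed alike whose labelled atoms bear over 0.10 e less charge, signs aside, at the transition state: acetonitrile in the conductor-like model lowers the barrier in 31 of them, leaves it about the same in 35 and raises it in 34; this step is among the 34 with the higher barrier; in SMD acetonitrile raises this step's barrier.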